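Note to self, start from the drawing: `Cl[C:4]1=[CH:1][C@H:6]([B:3]2OCCO2)[CH:5]=[CH:2]1>>Cl[C:4]1=[CH:2][C@@H:5]([B:3]2OCCO2)[CH:6]=[CH:1]1`. There is one ring of five carbons, and a second ring of five atoms on boron, closed through two oxygens. The boron, B3, hangs on C6, which also keeps one hydrogen. In the left-hand structure C6 is the one ring carbon outside both double bonds. Its neighbours are C1 and C5, each bearing a hydrogen. C1 is double-bonded to C4, and C5 to C2. The chlorine sits on C4, which is joined to C1 and C2 and touches neither C5 nor C6. Reading across to the right-hand structure: B3-C6 breaks and B3-C5 forms. C6-C1 rises to a double bond, C2-C4 rises to a double bond, C5-C2 drops to a single bond and C4-C1 drops to a single bond.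

As drawn, from left to right, this step is a [1,5]-sigmatropic shift of a boryl group around a cyclopentadiene ring. The two sides of this step are mirror images of one molecule, which a drawing without stereo marks does not show: the step is degenerate.

Open questions: how high does the saddle point between these two ends lie? Which number do I mean when I write "the barrier"? How far does that number move when other levels are applied to the same geometries? And what separates the two ends in energy?

Height comes first, and a convention with it: unless something else is named, barriers are counted from the reactant at its lowest located minimum and given in electronic energy, in the gas phase, at ωB97M-V/def2-TZVP//B3LYP-D3(BJ)/def2-SVP. With that fixed, the calculation gives a barrier of 14.2 kcal/mol at ωB97M-V/def2-TZVP//B3LYP-D3(BJ)/def2-SVP in the gas phase, in electronic energy, above the reactant at its lowest located minimum.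

Now the other levels, side by side: the barrier in electronic energy above the reactant at its lowest located minimum in the gas phase, always with the saddle point and the minima on both sides as optimised at B3LYP-D3(BJ)/def2-SVP, comes to 13.9 kcal/mol at B3LYP-D3(BJ)/def2-SVP, 13.0 kcal/mol at M06-2X/6-311+G(d,p), 10.7 kcal/mol at PBE0-D3(BJ)/def2-SVP, 14.7 kcal/mol at ωB97X-D/def2-TZVP and 14.2 kcal/mol at ωB97M-V/def2-TZVP.

Next come the shifts, each taken against the level of the geometries. In electronic energy in the gas phase, the change from B3LYP-D3(BJ)/def2-SVP to M06-2X/6-311+G(d,p)//B3LYP-D3(BJ)/def2-SVP moves the barrier, counted from the reactant at its lowest located minimum, by 0.9 kcal/mol: the two values count as about the same. For the next comparison, in electronic energy in the gas phase, the change from B3LYP-D3(BJ)/def2-SVP to PBE0-D3(BJ)/def2-SVP//B3LYP-D3(BJ)/def2-SVP lowers the barrier, counted from the reactant at its lowest located minimum, by 3.2 kcal/mol. And for the remaining one, in electronic energy in the gas phase, the change from B3LYP-D3(BJ)/def2-SVP to ωB97X-D/def2-TZVP//B3LYP-D3(BJ)/def2-SVP moves the barrier, counted from the reactant at its lowest located minimum, by 0.8 kcal/mol: the two values count as about the same.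

Where does the step lead? The step has a reaction energy of 0.0 kcal/mol at B3LYP-D3(BJ)/def2-SVP in the gas phase, in electronic energy, between the minima at the two ends of the path. It also has a reaction energy of 0.0 kcal/mol at ωB97M-V/def2-TZVP//B3LYP-D3(BJ)/def2-SVP in the gas phase, in electronic energy, between the minima at the two ends of the path.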